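`Fc1cccc([C@@H:4]([CH:5]=[CH2:7])[O:2][C:1](C(F)(F)F)=[NH:3])c1`

I start with what hangs on the reacting atoms. C4 carries a fluorophenyl ring, with the fluorine meta, and it is bonded to O2 and to the vinyl carbon C5. C7 is the bare methylene end of that vinyl group. C1 carries a trifluoromethyl group, and it is joined to O2 and to N3, which bears one hydrogen. Now I write the step down: `Fc1cccc([C@@H:4]([CH:5]=[CH2:7])[O:2][C:1](C(F)(F)F)=[NH:3])c1>>Fc1cccc(/[CH:4]=[CH:5]/[CH2:7][NH:3][C:1](C(F)(F)F)=[O:2])c1`.

As drawn, from left to right, this step is a [3,3]-sigmatropic rearrangement of an allylic imidate to an amide (the Overman type).

I read off the changes. N3-C7 forms and O2-C4 breaks. C1-O2 rises to a double bond and N3-C1 drops to a single bond. C4-C5 rises to a double bond and C5-C7 drops to a single bond. The reacting atoms form a ring of six atoms, a chair at the saddle point.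

What should this cost? The forecaster reasoned that the aryl group on C4 would carry partial positive character as O2-C4 stretches. It expected the electron-poor imidate carbon to weaken that bond further. The meta fluorine should slightly counteract the aryl help. The forecaster judged the chair to be a well-organized geometry. And the energy of the whole step? The forecaster argued that an amide pairing of bonds should be considerably more stable than the imidate pairing. It expected the alkene to gain from conjugation with the aryl ring, and it expected the step to run downhill.

I fix my terms now. Here the level is ωB97M-V/def2-TZVP//B3LYP-D3(BJ)/def2-SVP in the gas phase, energies are told in electronic energy and a barrier is measured from the reactant at its lowest located minimum, save where something else is named.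

How high is the climb? The calculation has a 34.0 kcal/mol barrier in electronic energy above the reactant at its lowest located minimum at ωB97M-V/def2-TZVP//B3LYP-D3(BJ)/def2-SVP in the gas phase.

The blind forecast of 26.0 kcal/mol for the barrier in electronic energy above the reactant at its lowest located minimum at ωB97M-V/def2-TZVP//B3LYP-D3(BJ)/def2-SVP in the gas phase proved 8.0 kcal/mol too low.

I commit to that as my starting point and take the kinds of energy in turn. Next comes a 32.6 kcal/mol barrier in electronic energy with zero-point energy above the reactant at its lowest located minimum at ωB97M-V/def2-TZVP//B3LYP-D3(BJ)/def2-SVP in the gas phase.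

The enthalpy of activation is the heat needed at constant pressure to bring the reactant to the saddle point. For this step I write down a 32.4 kcal/mol barrier in enthalpy above the reactant at its lowest located minimum at ωB97M-V/def2-TZVP//B3LYP-D3(BJ)/def2-SVP in the gas phase.

Free energy is my next stop, and there I find a 33.5 kcal/mol barrier in free energy (harmonic, 1 atm) above the reactant at its lowest located minimum at ωB97M-V/def2-TZVP//B3LYP-D3(BJ)/def2-SVP in the gas phase. Going from electronic energy to free energy (harmonic, 1 atm) at B3LYP-D3(BJ)/def2-SVP in the gas phase moves the barrier, counted from the reactant at its lowest located minimum, by 0.5 kcal/mol: the two values count as about the same.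

I change the standard state and note a 33.5 kcal/mol barrier in free energy (harmonic, 1 M) above the reactant at its lowest located minimum at ωB97M-V/def2-TZVP//B3LYP-D3(BJ)/def2-SVP in the gas phase.

I treat the low modes separately and get a 33.2 kcal/mol barrier in free energy (low modes after Grimme, 1 atm) above the reactant at its lowest located minimum at ωB97M-V/def2-TZVP//B3LYP-D3(BJ)/def2-SVP in the gas phase.

With both changes made, I land on a 33.2 kcal/mol barrier in free energy (low modes after Grimme, 1 M) above the reactant at its lowest located minimum at ωB97M-V/def2-TZVP//B3LYP-D3(BJ)/def2-SVP in the gas phase.

Where does the step lead? The path ends at a reaction energy of -26.6 kcal/mol in electronic energy between the minima at the two ends of the path at ωB97M-V/def2-TZVP//B3LYP-D3(BJ)/def2-SVP in the gas phase.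

I also note a reaction energy of -30.5 kcal/mol in electronic energy between the minima at the two ends of the path at B3LYP-D3(BJ)/def2-SVP in the gas phase.

The calculation adds a reaction energy of -18.1 kcal/mol in electronic energy between the reactant and the product, each at its lowest located minimum at ωB97M-V/def2-TZVP//B3LYP-D3(BJ)/def2-SVP in the gas phase.

As for the end of the step, the blind forecast of -18.0 kcal/mol for the reaction energy in electronic energy between the reactant and the product, each at its lowest located minimum at ωB97M-V/def2-TZVP//B3LYP-D3(BJ)/def2-SVP in the gas phase proved 0.1 kcal/mol too high, which counts as a hit.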